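Two bonds have to be made in `N#Cc1ccc([N:9]=[N+:3]=[N-:7])cc1.CO/[CH:2]=[CH:5]/C>>CO[C@H:2]1[N:9](c2ccc(C#N)cc2)[N:3]=[N:7][C@@H:5]1C`: N9-C2 and N7-C5. Alongside them N9-N3 drops to a single bond, and C2-C5 drops to a single bond as well. As drawn, from left to right, this step is a 1,3-dipolar cycloaddition of an azide to an alkene.

Read the structures with me, atom by atom. On the left you have a benzene ring with a cyano group on one side and the azide chain on the opposite side. N9 is the nitrogen bonded to that ring, N3 is the central nitrogen with its formal plus charge, and N7 is the terminal nitrogen with its formal minus charge. In the second partner C2 and C5 are joined by a double bond; C2 carries the methoxy group through its oxygen, and C5 carries the methyl group. On the right the formal charges are gone. N9 still holds the benzene ring, N3 and N7 are joined by a double bond, and the product has a five-membered ring of three nitrogens and two carbons. So each end of the nitrogen chain ends up on one carbon: N9 on C2, N7 on C5.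

You will want two conventions for the walk along the path. Bond orders are Wiberg bond orders in the IAO basis. Alongside that, unless something else is named, an energy here is an electronic energy at B3LYP-D3(BJ)/def2-SVP in the gas phase and a barrier is counted from the complex of the two partners.

Now keep your eye on two pairs of atoms, N9 with C2 and N7 with C5. Once 1% of the stretch of the path in which the bonds change lies behind, the electronic energy at B3LYP-D3(BJ)/def2-SVP in the gas phase has come to 11.7 kcal/mol above the complex of the two partners; N9-C2 measures 2.59 Å (bond order 0.04), N7-C5 measures 2.60 Å (0.06).

How high is the climb? The calculation gives a barrier that comes to 18.5 kcal/mol in electronic energy above the complex of the two partners at B3LYP-D3(BJ)/def2-SVP in the gas phase. Right beside it stands a barrier that comes to 23.5 kcal/mol in electronic energy above the complex of the two partners at ωB97M-V/def2-TZVP//B3LYP-D3(BJ)/def2-SVP in the gas phase.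

Where does the transition state lie? 36% of the stretch of the path in which the bonds change lies before the transition state. How far have the forming bonds changed at that place? At the transition state the two forming bonds stand, on average, at 33% of their change in bond order; under 40% counts as early and over 60% as late, so it is early; the per cent of the stretch measures something else, the place on the way. Which of the two has come further there? N7-C5 is further along than N9-C2 at the transition state.

Do N9-C2 and N7-C5 change together, or one after the other? Along the path N9-C2 lags behind N7-C5. At what places on the stretch does each pass its midpoint? N7-C5 is half changed at 40% of the stretch of the path in which the bonds change, and N9-C2 is half changed at 64% of that stretch. The path runs in one stage.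

Turn now to the same two pairs of atoms, N9 with C2 and N7 with C5, near the close of the stretch. Once 97% of the stretch of the path in which the bonds change lies behind, the electronic energy at B3LYP-D3(BJ)/def2-SVP in the gas phase has come to 8.8 kcal/mol below the complex of the two partners; N9-C2 measures 1.62 Å (bond order 0.84), N7-C5 measures 1.48 Å (0.97). At 97% of that stretch the path is not yet at its end: the energy there lies 14.6 kcal/mol above the minimum at the product end of the path. The calculation finds a reaction energy that comes to -23.4 kcal/mol in electronic energy between the minima at the two ends of the path at B3LYP-D3(BJ)/def2-SVP in the gas phase.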